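The ring of atoms in which the bonds change is built from the three atoms of a diazo unit and the two carbons of an alkene double bond, as the labelled reaction displays: `[CH2:3]=[N+:2]=[N-:4].CC[C:8](C)=[CH2:1]>>CC[C@@:8]1(C)[CH2:3][N:2]=[N:4][CH2:1]1`.

The step drawn here, read from left to right, is a 1,3-dipolar cycloaddition of a diazo compound to an alkene.

The diazo partner is diazomethane, a chain of three atoms: the carbon C3, the central nitrogen N2 with a formal positive charge, and the end nitrogen N4 with a formal negative charge. C3 carries two hydrogens and no other group, and neither nitrogen carries a substituent. The alkene has its double bond between C8 and C1. C1 is a bare methylene end with two hydrogens. C8 bears a methyl group and an ethyl group and carries no hydrogen, so the methyl carbon and the methylene carbon of the ethyl group are the atoms that stand next to it outside the reacting set. At the saddle point, the five atoms C3, N2, N4, C1 and C8 form the ring of the reacting atoms.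

Two bonds form. C3-C8 joins the carbon of the diazo unit to the alkene carbon that bears the two alkyl groups, and N4-C1 joins the end nitrogen to the methylene end of the alkene. C3-N2 drops to a single bond, and C8-C1 drops to a single bond. N2-N4 is drawn as a double bond on both sides of the arrow. The formal charges on N2 and N4 are absent from the product as drawn.

The product is a neutral cyclic azo compound with a five-membered ring. Its ring runs from C8 through C3, N2, N4 and C1 back to C8. C8 now has four carbon neighbours: C3, C1, the methyl carbon and the methylene carbon of the ethyl group. C3 and C1 are methylene groups, each placed between C8 and one nitrogen.

How far a bond has come means the share that it has made of its change in Wiberg bond order between the path's two ends; energies are electronic, at B3LYP-D3(BJ)/def2-SVP, in the gas phase, counted from the complex of the two partners. 20.2 kcal/mol is the barrier, -27.1 kcal/mol the reaction energy. The saddle point has C3-C8 at 2.23 Å (bond order 0.35) and N4-C1 at 2.29 Å (bond order 0.31). On the mean the two forming bonds have come 34% of their way at the saddle point; the 657 steps of its class computed alike show a median of 34%, eight of ten between 27% and 39%: this step lies inside that span. These steps split at their median reaction energy, -23.3 kcal/mol: the more downhill half has its saddle points at a median of 32%, the other half at 37%: in this class the bonds have come less far at the saddle points of the more downhill steps; this step is of the more downhill half. Its class beside two others computed alike, in the order of their median reaction energies; each gives that median and the median of how far the bonds have come at the saddle points: 78 steps of the kind a Diels-Alder reaction with an alkyne as the dienophile: -54.9 kcal/mol, 29%; this step's own class, 657 steps: -23.3 kcal/mol, 34%; 508 steps of the kind a [1,5]-sigmatropic hydrogen shift: -3.4 kcal/mol, 49%. Eight of ten or more of the steps of this step's class keep within 7 points of its median; allow for as much on a next step of the class; less far the more downhill that next step is. At the more reliable ωB97M-V/def2-TZVP the median reaction energy for this step's class would be about -31 kcal/mol in place of -23.3 kcal/mol.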